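`c1cc(-[c:2]2[cH:4][cH:5][c:6]([O:11][CH2:7][CH:3]=[CH2:13])[cH:9][cH:10]2)co1`

Look at what sits on the reacting atoms. C6 of the six-membered ring carries the ether oxygen O11, and O11 carries an allyl group, whose chain runs C7, C3, C13. Next to C6 stands C5, a ring carbon with one hydrogen, and the furan ring sits on C2 of the same six-membered ring. Here is the step as drawn: `c1cc(-[c:2]2[cH:4][cH:5][c:6]([O:11][CH2:7][CH:3]=[CH2:13])[cH:9][cH:10]2)co1>>c1cc([C:2]2=[CH:4][C@@H:5]([CH2:13][CH:3]=[CH2:7])[C:6](=[O:11])[CH:9]=[CH:10]2)co1`.

As drawn, from left to right, this step is a Claisen-type [3,3]-sigmatropic rearrangement of an allyl vinyl or allyl aryl ether, sulfide or amine.

You can read the main changes off the drawing. C5-C13 forms, O11-C7 breaks, C6-O11 rises to a double bond, C7-C3 rises to a double bond, and C3-C13 drops to a single bond. The six atoms O11, C6, C5, C13, C3 and C7 make up the ring in which the bonds form and break; at the transition state it is a chair.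

What would you expect from the structures alone? The forecaster reasoned that the path would pass through one transition state with no intermediate, in one stage. The forecaster expected a barrier above that of aliphatic analogues because the arene would have to be disrupted. It reasoned that the carbon-oxygen bond to the allyl group was weak and would stretch early. It expected C5-C13 to lag because C5 would be reluctant to pyramidalize. The forecaster concluded that O11-C7 would change before C5-C13. It reasoned that the dienone would lie above the ether and would push the transition state toward the middle. The forecaster concluded that the transition state would be central.

Now to the calculation: unless something else is named, an energy here is an electronic energy at B3LYP-D3(BJ)/def2-SVP in the gas phase and a barrier is counted from the minimum at the reactant end of the path. Also, the bond orders are of Wiberg's kind, in the IAO basis.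

Put your eye on C5-C13 and O11-C7. 4% of the way along the stretch of the path in which the bonds change, the electronic energy at B3LYP-D3(BJ)/def2-SVP in the gas phase lies 12.9 kcal/mol above the minimum at the reactant end of the path; C5-C13 measures 2.61 Å (bond order 0.04), O11-C7 measures 1.51 Å (0.87).

Where does the transition state lie? 54% of the stretch of the path in which the bonds change lies before the transition state. The blind forecast that the transition state would be central holds: the two forming and breaking bonds have made 55% of their change in bond order at the transition state, on average: by that measure (under 40% early, over 60% late) it is central; where it lies on the way, in per cent of the stretch, is another measure.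

What do C5-C13 and O11-C7 measure at the top? 54% of the way along the stretch of the path in which the bonds change, the electronic energy at B3LYP-D3(BJ)/def2-SVP in the gas phase lies 33.9 kcal/mol above the minimum at the reactant end of the path; C5-C13 measures 2.21 Å (bond order 0.36), O11-C7 measures 2.15 Å (0.28).

Do these two bonds change together or one after the other? The blind forecast that O11-C7 would change before C5-C13 along the path holds: along the path O11-C7 changes before C5-C13. O11-C7 reaches half of its change at 38% of the stretch of the path in which the bonds change, and C5-C13 reaches half of its change at 63% of that stretch. At the transition state, C5-C13 is less advanced than O11-C7. The blind forecast that the path would run in one stage holds: the path has a single stage.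

How high is the climb, then? With the single-point energies, the calculation reports a barrier that comes to 40.0 kcal/mol in electronic energy above the minimum at the reactant end of the path at ωB97M-V/def2-TZVP//B3LYP-D3(BJ)/def2-SVP in the gas phase. The level of the geometry itself has a barrier that comes to 33.9 kcal/mol in electronic energy above the minimum at the reactant end of the path at B3LYP-D3(BJ)/def2-SVP in the gas phase. The blind forecast of 32.0 kcal/mol for the barrier in electronic energy above the minimum at the reactant end of the path at B3LYP-D3(BJ)/def2-SVP in the gas phase proved 1.9 kcal/mol too low, which counts as a hit.

Look again at C5-C13 and O11-C7. 99% of the way along the stretch of the path in which the bonds change, the electronic energy at B3LYP-D3(BJ)/def2-SVP in the gas phase lies 19.3 kcal/mol above the minimum at the reactant end of the path; C5-C13 measures 1.64 Å (bond order 0.87), O11-C7 measures 2.54 Å (0.04). The point at 99% of that stretch is not the path's end: its energy stands 6.6 kcal/mol above the minimum at the product end of the path. The calculation arrives at a reaction energy that comes to 12.7 kcal/mol in electronic energy between the minima at the two ends of the path at B3LYP-D3(BJ)/def2-SVP in the gas phase.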